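What bonds change in the step `C[C:3]1(C)[CH:4]=[CH:5][C:9](c2ccc([N+](=O)[O-])cc2)=[CH:1][S:6]1>>C[C:3](C)=[CH:4]/[CH:5]=[C:9](/c1ccc([N+](=O)[O-])cc1)[CH:1]=[S:6]`, and how is its reaction energy estimated and corrected?

The step drawn here, read from left to right, is a six-electron ring opening of a 2H-thiopyran, in which the bond from sulfur to the saturated ring carbon breaks, to an open-chain thiocarbonyl compound with a cis middle double bond.

The one bond that has to break is S6-C3. No pair of atoms unconnected in the reactant becomes bonded in the product, and every other change is a shift of double bonds between atoms that stay joined. The reactant is a six-membered ring of one sulfur atom and five carbon atoms. Its two double bonds are C4-C5 and C9-C1, and each drops to a single bond in the product. S6-C1 rises to a double bond, and this new double bond is the thiocarbonyl group at one end of the open chain. C3-C4 rises to a double bond at the other end of the chain. C5-C9 rises to a double bond in the middle. The product has an open chain with three double bonds, and S6 in it has a bond to C1 alone. C3 carries two methyl groups on both sides of the arrow. C9 carries the para-nitrophenyl group on both sides, and C1, C4 and C5 carry one hydrogen each.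

A reaction energy here is the product side's energy less the reactant side's, taken between the reactant and the product, each at its lowest located minimum; in this class one molecule becomes another; everything here is at B3LYP-D3(BJ)/def2-SVP in the gas phase, the geometries and harmonic frequencies too; each species counts as an ideal gas at 1 atm, 298.15 K. This step's reaction energy is 13.7 kcal/mol in electronic energy and 10.5 kcal/mol in free energy: a correction of -3.2 kcal/mol. This correction is made of -0.2 kcal/mol in zero-point energy and thermal enthalpy and -3.0 kcal/mol in the entropy term. For the 14,077 computed steps of whatever class in which one molecule becomes another, the largest with 26 non-hydrogen atoms, the corrections centre on a median of 0.0 kcal/mol, with four in five between -1.7 kcal/mol and +2.8 kcal/mol; for any such step of a class not counted here the electronic reaction energy stands as the estimate; margin 2.8 kcal/mol. Set apart as this class, 290 counted steps show a median correction of -2.8 kcal/mol, with -3.5 kcal/mol to -2.0 kcal/mol for four in five; the step told here stands inside that range. To estimate the reaction energy in free energy of a further step of this class, take 2.8 kcal/mol off its electronic reaction energy and allow 0.8 kcal/mol, as far as that range reaches from the median; it is the correction's spread that the margin measures: how accurate the reaction energy is at this level is another matter. On this step the coarser rule adds nothing: 13.7 kcal/mol against 10.5 kcal/mol computed, 3.2 kcal/mol apart, outside the coarser rule's margin of 2.8 kcal/mol. By the class's rule the estimate is 13.7 kcal/mol less 2.8 kcal/mol, or 10.9 kcal/mol: a gap of 0.4 kcal/mol to the computed 10.5 kcal/mol, inside that rule's margin of 0.8 kcal/mol; here the class's rule comes nearer.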